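A boron atom carrying two methoxy groups sits on one alkene carbon, and a methyl group sits on the other, in the reaction `[CH:6]#[N+:5][CH2-:8].COB(OC)/[CH:4]=[CH:1]/C>>COB(OC)[C@@H:4]1[CH:6]=[N:5][CH2:8][C@H:1]1C`. As drawn, from left to right, this step is a 1,3-dipolar cycloaddition of a nitrile ylide to an alkene. One molecule, `[CH:6]#[N+:5][CH2-:8]`, is the parent nitrile ylide, a chain of three heavy atoms with hydrogen as its sole substituent. Its terminal carbon C6 bears one hydrogen and is joined by a triple bond to N5, which carries the formal positive charge. The opposite end, C8, is a methylene carbon bonded to N5, and it carries the formal negative charge. The other molecule, `C/[CH:1]=[CH:4]/B(OC)OC`, is the dimethyl ester of a propenylboronic acid. Its double bond links C4 and C1 and is drawn trans: C4 bears one hydrogen and the boron atom, and C1 bears one hydrogen and the methyl group. The boron atom has three neighbours, C4 and the two methoxy oxygens. Two bonds form: C6-C4 joins the hydrogen-bearing end of the ylide to the boron-bearing alkene carbon, and C8-C1 joins the methylene end to the methyl-bearing alkene carbon. C4-C1 drops to a single bond. The triple bond of the ylide ends as a carbon-nitrogen double bond. The product `COB(OC)[C@@H:4]1[CH:6]=[N:5][CH2:8][C@H:1]1C` holds a new five-membered ring of C4, C6, N5, C8 and C1, with that double bond inside it; C4 now bears the boron atom and C1 the methyl group, and each of the two is a stereocentre as drawn. On geometries from B3LYP-D3(BJ)/def2-SVP throughout: electronic energies in the gas phase, with barriers from the complex of the two partners. From the separated molecules this step's barrier at B3LYP-D3(BJ)/def2-SVP reads 1.3 kcal/mol; they first bind to a complex 7.3 kcal/mol below them, and from that complex the barriers here are counted. One caution: in a basis of this size each partner borrows the other's basis functions once the two are close, which lowers the complex and the transition state by a few kcal/mol against the separated molecules (basis-set superposition). At B3LYP-D3(BJ)/def2-SVP this step's barrier is 8.6 kcal/mol, at ωB97M-V/def2-TZVP 9.9 kcal/mol: a move by +1.3 kcal/mol. The 193 steps of its class computed alike show +1.3 kcal/mol in the median for that change, eight of ten between +0.5 kcal/mol and +1.9 kcal/mol: this step lies inside that span. What to allow for on a next step of this class computed alike: 0.8 kcal/mol around the barrier at B3LYP-D3(BJ)/def2-SVP with the class's median added, as in eight of ten or more of these steps. On this step itself 8.6 kcal/mol with the median added gives 9.9 kcal/mol, 0.0 kcal/mol from the 9.9 kcal/mol at ωB97M-V/def2-TZVP: within that allowance; without the median added the miss is 1.3 kcal/mol; this step is itself among the 193 steps counted.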